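Read as drawn, `[CH:5]#[N+:3][O-:8]` is a chain of three heavy atoms. C5 carries one hydrogen and is triply bonded to N3, which bears the formal positive charge, and O8 at the other end bears the negative one. Its partner `C[C:9]1=[CH:7]C1` is a ring of three carbons with the C7-C9 double bond inside it. C9 carries a methyl group, C7 a hydrogen, and a methylene carbon joins the two. In the product `C[C@:9]12C[C@H:7]1[CH:5]=[N:3][O:8]2` the carbon ring is still there, now sharing its C7-C9 edge with a new ring that contains N3 and O8.

The connectivity of the product fixes what has to happen. C5-C7 forms and O8-C9 forms, so the oxygen end goes to the methyl-bearing carbon and the carbon end to the carbon that has the hydrogen. C5-N3 drops to a double bond, and C7-C9 drops to a single bond. At the saddle point the reacting atoms form a ring of five atoms. The saddle point and the minima on both sides were optimised at B3LYP-D3(BJ)/def2-SVP, and every other level treated below is a single point on those structures.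

Two questions are open. How high is the barrier of this step at the geometry's own level and at each of the other levels? And how exothermic is the ring closure?

A convention is needed before any energy is quoted: barriers are counted from the separated molecules; unless something else is named they are given in electronic energy, in the gas phase, at B3LYP-D3(BJ)/def2-SVP. For the barrier, with the saddle point and the minima on both sides kept as optimised at B3LYP-D3(BJ)/def2-SVP, the barrier in electronic energy above the separated molecules in the gas phase comes to 7.3 kcal/mol at B3LYP-D3(BJ)/def2-SVP, 7.5 kcal/mol at PBE0-D3(BJ)/def2-SVP, 9.1 kcal/mol at PBE0-D3(BJ)/def2-TZVP, 11.4 kcal/mol at ωB97M-V/def2-TZVP and 10.8 kcal/mol at ωB97X-D/def2-SVP.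

The reaction energies come next, in the same order of levels. The geometry's own level yields a -67.8 kcal/mol reaction energy in electronic energy between the separate, relaxed molecules of the two sides at B3LYP-D3(BJ)/def2-SVP in the gas phase. The next level returns a -74.8 kcal/mol reaction energy in electronic energy between the separate, relaxed molecules of the two sides at PBE0-D3(BJ)/def2-SVP//B3LYP-D3(BJ)/def2-SVP in the gas phase. The triple-zeta single point with that functional has a -72.8 kcal/mol reaction energy in electronic energy between the separate, relaxed molecules of the two sides at PBE0-D3(BJ)/def2-TZVP//B3LYP-D3(BJ)/def2-SVP in the gas phase. Then comes a -74.3 kcal/mol reaction energy in electronic energy between the separate, relaxed molecules of the two sides at ωB97M-V/def2-TZVP//B3LYP-D3(BJ)/def2-SVP in the gas phase, and the remaining single point has a -74.2 kcal/mol reaction energy in electronic energy between the separate, relaxed molecules of the two sides at ωB97X-D/def2-SVP//B3LYP-D3(BJ)/def2-SVP in the gas phase.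

What remains is each shift of the barrier against the geometry's own level. To begin, in electronic energy in the gas phase, the change from B3LYP-D3(BJ)/def2-SVP to PBE0-D3(BJ)/def2-SVP//B3LYP-D3(BJ)/def2-SVP moves the barrier, counted from the separated molecules, by 0.2 kcal/mol, which counts as about the same. Next, in electronic energy in the gas phase, the change from B3LYP-D3(BJ)/def2-SVP to PBE0-D3(BJ)/def2-TZVP//B3LYP-D3(BJ)/def2-SVP raises the barrier, counted from the separated molecules, by 1.8 kcal/mol. Further, in electronic energy in the gas phase, the change from B3LYP-D3(BJ)/def2-SVP to ωB97M-V/def2-TZVP//B3LYP-D3(BJ)/def2-SVP raises the barrier, counted from the separated molecules, by 4.1 kcal/mol. Finally, in electronic energy in the gas phase, the change from B3LYP-D3(BJ)/def2-SVP to ωB97X-D/def2-SVP//B3LYP-D3(BJ)/def2-SVP raises the barrier, counted from the separated molecules, by 3.5 kcal/mol.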